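The forecaster could see the two structures, the bonds that change, the level of theory and the medium; it could see no number from the calculation. The step as drawn is `CC/[CH:8]=[N+:6](/C)[CH2-:3].C[C:2](C(F)(F)F)=[CH2:7]>>CC[C@H:8]1[N:6](C)[CH2:3][CH2:7][C@:2]1(C)C(F)(F)F`.

The step drawn here, read from left to right, is a 1,3-dipolar cycloaddition of an azomethine ylide to an alkene.

Here partner A is `[CH2-:3]/[N+:6](C)=[CH:8]\CC`, which bears C3, N6 and C8, and partner B is `[CH2:7]=[C:2](C)C(F)(F)F`, which bears C2 and C7. On the left, C8 carries the ethyl group, N6 carries a methyl group, and C3 is a methylene end. On the right, C2 carries a methyl group and the trifluoromethyl group, and C7 is a methylene end. Two bonds form, C8-C2 and C3-C7, and the product holds a ring of five atoms with N6 in it.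

What would one expect from these structures alone? The forecaster reasoned that partner A would be a strong donor and that the trifluoromethyl group would make partner B a willing acceptor. The forecaster concluded that such a pairing should give a low barrier. The forecaster thought that the new quaternary carbon at C2 and the lost conjugation in partner A should add somewhat to that barrier.

The forecaster expected C3-C7 to be the shorter contact because it would join the two least substituted carbons. C8-C2 was expected to stay longer because the electronic match would be weaker and C2 would become quaternary. The forecaster concluded that the transition state would be early with both forming bonds still long.

How long are the two forming bonds at the saddle point? The optimised structure has a C8-C2 distance of 2.65 Å at the transition state; the forecast of 2.45 Å for C8-C2 was 0.20 Å too short.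

The same structure has a C3-C7 distance of 2.44 Å. The forecast of 2.20 Å for C3-C7 was 0.24 Å too short. The finished ring has a C8-C2 distance of 1.59 Å at the product end of the path and a C3-C7 distance of 1.53 Å.

For the next question, the bond orders are of Wiberg's kind, in the IAO basis and the charges are IAO charges, at B3LYP-D3(BJ)/def2-SVP. How far have the bonds come at the saddle point? The partners' own skeletons stand with C8-N6 with a bond order of 1.36 at the transition state, C2-C7 with a bond order of 1.63 and C3-N6 with a bond order of 1.31. The new contacts stand with C8-C2 with a bond order of 0.18 and C3-C7 with a bond order of 0.27. C8-C2 stands at 17% of its change in bond order, and C3-C7 stands at 24% of its change in bond order. The two forming bonds have made 20% of their change in bond order on average. As to where the saddle point lies along the path, the blind forecast that the transition state would be early holds: the saddle point is early.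

What kind of motion crosses the saddle point? The calculation finds a single imaginary frequency of 218i cm-1. Of the stretching of the two forming bonds in the imaginary mode, C3-C7 makes up 68%. For the course of the reaction as a whole, the path runs in two stages through a single transition state, with no minimum between them.

Which way has charge moved by then? Partner A has given up 0.20 e of charge at the transition state, and partner B has taken up 0.20 e of charge at the transition state. One end of partner A has a charge of -0.40 e on C3 at the reactant end of the path and a charge of -0.31 e on C3 at the transition state. Its other end has a charge of -0.18 e on C8 at the reactant end of the path and a charge of -0.13 e on C8 at the transition state.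

What remains is the energy, and energies are given in electronic energy at ωB97M-V/def2-TZVP//B3LYP-D3(BJ)/def2-SVP in the gas phase and a barrier is counted from the separated molecules, unless something else is named. Reshaping the first molecule for the saddle point costs an electronic distortion energy of partner A of 6.6 kcal/mol at B3LYP-D3(BJ)/def2-SVP in the gas phase. Its companion bears an electronic distortion energy of partner B of 6.4 kcal/mol at B3LYP-D3(BJ)/def2-SVP in the gas phase. Set against these stands an electronic interaction energy of -19.2 kcal/mol between the two distorted partners at the transition state at B3LYP-D3(BJ)/def2-SVP in the gas phase.

The whole step comes out with a reaction energy that comes to -71.2 kcal/mol in electronic energy between the separate, relaxed molecules of the two sides at ωB97M-V/def2-TZVP//B3LYP-D3(BJ)/def2-SVP in the gas phase.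

How high is the pass itself? The computed path has a barrier of 3.9 kcal/mol in electronic energy above the complex of the two partners at ωB97M-V/def2-TZVP//B3LYP-D3(BJ)/def2-SVP in the gas phase. Its profile also shows a barrier of -1.5 kcal/mol in electronic energy above the separated molecules at ωB97M-V/def2-TZVP//B3LYP-D3(BJ)/def2-SVP in the gas phase. The blind forecast of 9.0 kcal/mol for the barrier in electronic energy above the separated molecules at ωB97M-V/def2-TZVP//B3LYP-D3(BJ)/def2-SVP in the gas phase was 10.5 kcal/mol too high. The separated molecules first bind to a complex that lies 5.4 kcal/mol below them; the saddle point lies above that complex and below the separated molecules: hence the minus sign.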